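The aldehyde `[CH2:3]=[C:4]([CH:8]=[O:7])CC` carries its reacting atoms in one conjugated chain: the terminal methylene carbon C3 is doubly bonded to C4, C4 is singly bonded to the formyl carbon C8, and C8 is doubly bonded to the oxygen O7. An ethyl group sits on C4, while C3 bears only hydrogens and C8 bears one hydrogen. The second molecule, `[CH:6]1=[CH:9]CC1`, is a four-membered carbocycle whose double bond joins C6 and C9; each of these two carbons is flanked by a ring methylene group. In the product `CC[C:4]1=[CH:8][O:7][C@H:6]2CC[C@H:9]2[CH2:3]1` a new six-membered ring containing oxygen is fused to the four-membered ring. Two bonds form, C3-C9 and O7-C6. Within the chain, C3-C4 drops to a single bond, C4-C8 rises to a double bond, C8-O7 drops to a single bond, and in the carbocycle C9-C6 drops to a single bond. The reacting atoms make up a ring of six at the transition state, in the exo arrangement.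

From the structures the forecaster reasoned that neither molecule is strongly polarised toward the other. It reasoned that such a pairing would close both new bonds in a single uneven passage, and that the path should run on to the cycloadduct with no intermediate on the way. The forecaster judged C3 to be the softer end of the chain and O7 the harder end, so the carbon-carbon bond was expected to change before the carbon-oxygen bond. The forecaster thought that consuming the ring double bond would ease the cost, yet it expected a pairing without activating groups to keep the barrier from being small. With both bonds still forming at the saddle point, the transition state was expected to be central.

Two conventions are needed to follow the path: unless something else is named, an energy here is an electronic energy at B3LYP-D3(BJ)/def2-SVP in the gas phase, and a barrier is counted from the complex of the two partners, and the bond orders are of Wiberg's kind, in the IAO basis and the charges are IAO charges. The place to look at the reactant end is the pair of gaps between the two molecules, carbon to carbon and oxygen to carbon: at 3% of the stretch of the path in which the bonds change the electronic energy at B3LYP-D3(BJ)/def2-SVP in the gas phase is 8.5 kcal/mol above the complex of the two partners, with C3-C9 at 2.60 Å (bond order 0.07), O7-C6 at 2.54 Å (0.05). The same two contacts are then read again at the top of the profile, where at 43% of that stretch the energy is 19.0 kcal/mol, with C3-C9 at 2.06 Å (bond order 0.45), O7-C6 at 2.21 Å (0.26). This summit corresponds to a barrier in electronic energy above the complex of the two partners at B3LYP-D3(BJ)/def2-SVP in the gas phase that comes to 19.0 kcal/mol. A single-point energy on the same geometry gives a barrier in electronic energy above the complex of the two partners at ωB97M-V/def2-TZVP//B3LYP-D3(BJ)/def2-SVP in the gas phase that comes to 24.4 kcal/mol. As for the height of the climb, the blind forecast of 21.0 kcal/mol for the barrier in electronic energy above the complex of the two partners at B3LYP-D3(BJ)/def2-SVP in the gas phase was 2.0 kcal/mol too high, which counts as a hit. On the location of the summit: the blind forecast that the transition state would be central does not hold: judged by how far the bond changes have come, the transition state is early. The forecast that the path would run in one stage holds: the path runs in one stage. Concerning the sequence of the two new bonds, the forecast that C3-C9 would change before O7-C6 along the path has the numbers leaning in its favour: they put C3-C9 ahead at the transition state, though not by enough on every measure for a firm call.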